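On seeing the structures, the forecaster thought of a cyano group handed across the molecule while a proton shifts alongside it. The drawn structures set the frame. In the reactant `C[C:1](/N=C\[CH:9]([C:3]#N)[NH2:6])=[O:4]` the carbon C9 carries both the cyano carbon C3 and the amino nitrogen N6, which bears H6. An imine link joins C9 to the acetyl carbon C1 with its oxygen O4. In the product `[H]/[N:6]=[CH:9]/C=N\[C:1](C)([OH:4])[C:3]#N` the cyano group stands on C1 and the hydrogen on O4. Four bonds must therefore change as drawn: C9-C3 breaks, C1-C3 forms, N6-H6 breaks and O4-H6 forms. The reacting atoms close a ring of six at the transition state.

The forecaster reasoned that the cost would be electronic. It reasoned that a carbon-carbon bond to the cyano group has to be given up, and that the carbonyl double bond and its conjugation with the neighbouring nitrogen would be spent as well. The forecaster argued that charge would separate between a cyanide-like fragment and an iminium-like nitrogen, with nothing around the molecule that could stabilise it. The forecaster judged the driving force to be small. From all this the forecaster concluded that the activation energy would be large.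

On geometry, the forecaster pictured the cyano carbon bridging its two carbon partners, so that C9-C3 should be stretched beyond a normal bond. The proton was expected to be partly on its way to O4, because the forecaster thought the oxygen would pull on it as the carbonyl double bond opens. The forecaster assumed that bond making and bond breaking would be in balance, so the saddle point should lie centrally on the path.

Now the calculation, geometry to begin with. At the starting minimum it gives a C9-C3 distance of 1.49 Å at the reactant end of the path and an N6-H6 distance of 1.02 Å. The saddle point has lengths of 1.83 Å for C1-C3 and 1.49 Å for O4-H6 and 2.12 Å for C9-C3 and 1.10 Å for N6-H6 at the transition state. It is characterised by a single imaginary frequency of 587i cm-1, and in that motion O4-H6 makes up 51% of the stretching of the four forming and breaking bonds in the imaginary mode.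

How far each bond has come is a matter of bond orders; charges are IAO charges and bond orders are Wiberg bond orders in the IAO basis, at B3LYP-D3(BJ)/def2-SVP. For the two bonds at the cyano carbon, C9-C3 has made 71% of its change in bond order at the transition state, and C1-C3 has made 58% of its change in bond order. For the two bonds at the hydrogen, N6-H6 has made 29% of its change in bond order, and O4-H6 has made 27% of its change in bond order. Between the two sets, C9-C3 is further along than N6-H6 at the transition state, and at the transition state, O4-H6 is less advanced than C1-C3. The overall measure is that on average the four forming and breaking bonds stand at 46% of their change in bond order at the transition state. As for the course of the whole path, along the path the bonds change in one stage, and within it along the path C9-C3 changes before O4-H6.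

The charges speak to the separation that was pictured. On the migrating carbon the calculation gives 0.09 e on C3 at the reactant end of the path and -0.07 e on C3 at the transition state. On the nitrogen it gives -0.53 e on N6 at the reactant end of the path and -0.35 e on N6 at the transition state.

The energies remain, and a convention is needed for them: energies are given in electronic energy at ωB97M-V/def2-TZVP//B3LYP-D3(BJ)/def2-SVP in the gas phase, unless something else is named, and a barrier is counted from the minimum at the reactant end of the path. The calculation gives a barrier of 55.2 kcal/mol in electronic energy above the minimum at the reactant end of the path at ωB97M-V/def2-TZVP//B3LYP-D3(BJ)/def2-SVP in the gas phase. For the step as a whole it gives a reaction energy of 17.8 kcal/mol in electronic energy between the minima at the two ends of the path at ωB97M-V/def2-TZVP//B3LYP-D3(BJ)/def2-SVP in the gas phase. At this level the step is uphill, and so less favourable than the forecaster's guess of a small driving force suggested.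

The verdicts can be taken item by item. On the breaking carbon-carbon bond: the blind forecast of 2.10 Å for C9-C3 at the transition state came out 0.02 Å too short, which counts as a hit. On the forming bond to oxygen: the forecast of 1.35 Å for O4-H6 came out 0.14 Å too short, which counts as a hit. On the place of the saddle point: the blind forecast that the transition state would be central holds: the saddle point is central. On the barrier: the blind forecast of 39.0 kcal/mol for the barrier in electronic energy above the minimum at the reactant end of the path at ωB97M-V/def2-TZVP//B3LYP-D3(BJ)/def2-SVP in the gas phase came out 16.2 kcal/mol too low.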